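`C[N:1](O[CH:2]=[O:8])[CH3:5]`

Student: How high is the barrier for moving the methyl carbon C5 from N1 to O8 in `CN(C)OC=O`, and what does the transition state look like?

Tutor: Let us start where a forecaster started who saw only the structures. The forecaster pictured the step as a methyl transfer inside one molecule, with the migrating carbon bridging the nitrogen and the carbonyl oxygen in a cyclic arrangement. It reasoned that such a ring could only approximate a substitution-like geometry, so both partial bonds should be long and weak. The forecaster judged the product to be a charge-separated species that would be costly in the gas phase. From that it reasoned that the transition state should be late, with the new bond to oxygen expected to be fairly short and the old bond to nitrogen expected to be well stretched. The forecaster thought the carbonyl oxygen a weak nucleophile and thought the amino nitrogen a poor leaving group. The forecaster argued that methyl shifts between heteroatoms through constrained rings would be among the harder ones, and it concluded that the barrier should be high.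

Before the numbers, look at the drawn structures yourself. The labelled reaction is `C[N:1](O[CH:2]=[O:8])[CH3:5]>>C[N-:1]/[O+]=[CH:2]\[O:8][CH3:5]`. In the reactant, N1 carries two methyl groups and an oxygen, and that oxygen is joined to the formyl carbon C2, which is doubly bonded to O8. In the product, C5 sits on O8, N1 keeps one methyl group and bears a formal negative charge, and the oxygen between N1 and C2 bears a formal positive charge. So C5-N1 breaks and C5-O8 forms. On how this happens, the path has a single stage.

Now the geometry. The bond to nitrogen begins with C5-N1 at 1.45 Å at the reactant end of the path. The optimised saddle point has C5-N1 at 2.35 Å at the transition state. The forecast of 2.10 Å for C5-N1 was 0.25 Å too short. The bond to oxygen is found there with C5-O8 at 1.90 Å, on its way to C5-O8 at 1.44 Å at the product end of the path. For this distance, the blind forecast of 1.90 Å for C5-O8 at the transition state was exactly right, which counts as a hit.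

Next comes the question of how far the bonds have changed, and for it a convention is needed: the bond orders are of Wiberg's kind, in the IAO basis and the charges are IAO charges, at B3LYP-D3(BJ)/def2-SVP. The saddle point shows a C5-O8 bond order of 0.47 at the transition state and a C5-N1 bond order of 0.41. In terms of progress, the two forming and breaking bonds have made 57% of their change in bond order on average. Regarding the position along the path, the blind forecast that the transition state would be late does not hold: this is a central transition state.

Finally the energy, and again a convention: unless something else is named, an energy here is an electronic energy at ωB97M-V/def2-TZVP on geometries from B3LYP-D3(BJ)/def2-SVP in the gas phase, and a barrier is counted from the minimum at the reactant end of the path. The product side lies at a reaction energy in electronic energy between the minima at the two ends of the path at ωB97M-V/def2-TZVP//B3LYP-D3(BJ)/def2-SVP in the gas phase that comes to 66.8 kcal/mol. The climb itself is a barrier in electronic energy above the minimum at the reactant end of the path at ωB97M-V/def2-TZVP//B3LYP-D3(BJ)/def2-SVP in the gas phase that comes to 88.5 kcal/mol. The blind forecast of 58.0 kcal/mol for the barrier in electronic energy above the minimum at the reactant end of the path at ωB97M-V/def2-TZVP//B3LYP-D3(BJ)/def2-SVP in the gas phase was 30.5 kcal/mol too low.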